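`CC(C)(C)[S@@:3](=[O:7])[S:8][CH2:5]C1OCCO1`

The bonds to be made and broken, H5-O7, H5-C5 and S8-S3, are read off the labelled reaction `CC(C)(C)[S@@:3](=[O:7])[S:8][CH2:5]C1OCCO1>>CC(C)(C)[S:3][OH:7].C1COC([CH:5]=[S:8])O1`. As drawn, from left to right, this step is a syn elimination of a thiosulfinate over five centres, giving a thiocarbonyl compound and a sulfenic acid. In the reactant `CC(C)(C)[S@@:3](=[O:7])[S:8][CH2:5]C1OCCO1`, S3 is a stereocentre as drawn and carries a tert-butyl group, the doubly bonded O7 and S8. S8 links S3 to the methylene carbon C5. Besides H5 and a second hydrogen, C5 bears the ring carbon that lies between the two oxygen atoms of a dioxolane, a five-membered ring of three carbon atoms and two oxygen atoms. H5 passes from C5 to O7: H5-C5 breaks and H5-O7 forms. S8-S3 breaks as well, which parts the molecule in two. C5-S8 rises to a double bond and S3-O7 drops to a single bond. At the saddle point the reacting atoms form a ring of five atoms. What is new in the sulfenic acid `CC(C)(C)[S:3][OH:7]` is the hydroxyl group on S3. The thiocarbonyl compound `[S:8]=[CH:5]C1OCCO1` has S8 as a terminal atom on C5, which now bears one hydrogen beside the dioxolane carbon. Both barriers count from the reactant at its lowest located minimum, at B3LYP-D3(BJ)/def2-SVP in the gas phase, with geometries and harmonic frequencies of that level; in this class one molecule passes through the saddle point. At absolute zero the vibrations still hold energy, the zero-point energy; its change up to the saddle point corrects the electronic barrier. The correction of -3.9 kcal/mol carries this step's electronic barrier, 20.0 kcal/mol, to the barrier with zero-point energy, 16.1 kcal/mol. Over 96 counted steps of the class: a median correction of -3.5 kcal/mol, -3.9 kcal/mol to -3.3 kcal/mol for four in five; this step's correction lies at the lower end of that range. To estimate a further step of this class, take 3.5 kcal/mol off its electronic barrier and expect to be within 0.4 kcal/mol, as for at least four in five counted steps. The rule's answer for this step is 16.5 kcal/mol, the calculated barrier 16.1 kcal/mol; they part by 0.4 kcal/mol: inside the margin. With the geometries unchanged, a better level, ωB97M-V/def2-TZVP, gives this step an electronic barrier of 28.4 kcal/mol.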